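The groups at the reacting atoms can be read straight off the drawing: `C[c:7]1c(=O)o[cH:3][cH:2][cH:5]1.CO[C:6]#[C:1]C>>CO[C:6]1=[C:1](C)[C@@H:3]2OC(=O)[C@@:7]1(C)[CH:5]=[CH:2]2`. The step drawn here, read from left to right, is a Diels-Alder reaction of a 2-pyrone with an alkyne.

The pyrone `C[c:7]1[cH:5][cH:2][cH:3]oc1=O` is a six-membered ring of five carbons and one oxygen, and one of those carbons is a carbonyl carbon. C7 carries a methyl group and sits between that carbonyl carbon and C5. C5 and C2 carry one hydrogen each. C3 carries one hydrogen and is bonded to the ring oxygen. The two ends of the four-carbon stretch C7, C5, C2, C3 are therefore different: one end has a methyl group and the carbonyl carbon beside it, the other a hydrogen and the ring oxygen.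

The alkyne `C[C:1]#[C:6]OC` is unsymmetrical as well. C6 carries a methoxy group, C1 carries a methyl group, and a triple bond joins the two. The drawing pairs the ends in one particular way: the methoxy-bearing carbon goes to the methyl-bearing end of the pyrone stretch, and the methyl-bearing carbon goes to the end next to the ring oxygen.

Two bonds form, C7-C6 and C3-C1. In the pyrone, C7-C5 drops to a single bond, C2-C3 drops to a single bond, and C5-C2 rises to a double bond. C6-C1, a triple bond in the alkyne, is drawn as a double bond in the product.

The product `CO[C:6]1=[C:1](C)[C@H:3]2[CH:2]=[CH:5][C@:7]1(C)C(=O)O2` has a new six-membered carbon ring, C7, C6, C1, C3, C2, C5, and the cyclic ester now spans it as a bridge between C7 and C3. C7 bears no hydrogen, and C3 keeps its hydrogen and the ring oxygen.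

Gas phase, electronic energies, barriers from the separated molecules; the geometries come from B3LYP-D3(BJ)/def2-SVP. Between B3LYP/def2-SVP and B3LYP-D3(BJ)/def2-SVP this step's barrier moves by -10.4 kcal/mol: from 28.4 kcal/mol to 18.0 kcal/mol. In its class, 163 steps computed alike, the same change comes to -9.9 kcal/mol in the median and to between -11.0 kcal/mol and -8.7 kcal/mol in eight of ten: this step lies inside that span. Add the class's median to a barrier at B3LYP/def2-SVP: in eight of ten or more of these steps the sum lay within 1.2 kcal/mol of the barrier at B3LYP-D3(BJ)/def2-SVP; on a next step of the class allow for as much. On this step itself 28.4 kcal/mol with the median added gives 18.5 kcal/mol, 0.5 kcal/mol from the 18.0 kcal/mol at B3LYP-D3(BJ)/def2-SVP: within that allowance; with nothing added the two barriers lie 10.4 kcal/mol apart; this step is itself among the 163 steps counted.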